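How far along its path does the saddle point of this ring closure lie, and does this step go with the others of its class?

Let us begin at the reactant end of the path, before any bond has started to change, and take the step as drawn, with its reacting atoms labelled: `C[C:1]#[N+:2][N-:7][C:9](c1c(F)c(F)c(F)c(F)c1F)=[O:8]>>C[c:1]1[n:2][n:7][c:9](-c2c(F)c(F)c(F)c(F)c2F)[o:8]1`. The step drawn here, read from left to right, is a ring closure of an N-acyl nitrile imine to a 1,3,4-oxadiazole.

Walk along the reactant from one end. A methyl group sits on C1. C1 is triply bonded to N2, which bears a formal positive charge. N2 is joined to N7, which bears a formal negative charge and carries no hydrogen. N7 is bonded to C9, the carbon of a carbonyl group, and O8 is the oxygen of that group. C9 also bears a pentafluorophenyl group: a benzene ring with fluorine on each of its five remaining carbons. The two ring carbons right next to the one joined to C9 each bear a fluorine. The five atoms C1, N2, N7, C9 and O8 thus make an open chain, with C1 and O8 as its two ends, the methyl group at C1 and the fluorinated ring at C9.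

Now look at the product. It is a neutral molecule built around a five-membered ring of one oxygen, two nitrogens and two carbons. The chain has closed on itself: O8 is now bonded to both C1 and C9, and the ring runs C1, N2, N7, C9, O8 and back to C1. The methyl group is still on C1, and the pentafluorophenyl group is still on C9.

Setting the two structures side by side tells us which bonds must change. One new bond forms: C1-O8 closes the ring. No bond breaks as drawn. Three other bonds change their order. C9-O8 drops to a single bond. N7-C9 rises to a double bond. C1-N2, triple in the reactant, drops to a double bond. The formal charges on N2 and N7 are gone in the product. All of these changes lie within the five-atom chain, and the methyl group and the fluorinated ring carry over as drawn.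

Energies are electronic, at B3LYP-D3(BJ)/def2-SVP in the gas phase, counted from the minimum at the reactant end of the path; how far a bond has come means the share made of its change in Wiberg bond order between the path's two ends. The step has a barrier of 7.5 kcal/mol and a reaction energy of -31.1 kcal/mol. At the saddle point C1-O8 measures 2.30 Å (bond order 0.21). The forming bond has come 16% of its way at the saddle point; the 97 steps of its class computed alike show a median of 16%, eight of ten between 15% and 17%: this step lies at that median. Of these steps the half with a reaction energy of -31.8 kcal/mol or under has its saddle points at a median of 16%, the other half at 16%: within a point of each other: in this class the two halves do not part; this step is of the less downhill half. Its class beside two others computed alike, in the order of their median reaction energies; each gives that median and the median of how far the bonds have come at the saddle points: an epoxidation of an alkene by a peracid (the Prilezhaev reaction), 177 steps: -53.6 kcal/mol, 27%; this step's class, 97 steps: -31.8 kcal/mol, 16%; a [2+2] cycloreversion of a cyclobutanone to a ketene and an alkene, 35 steps: +22.7 kcal/mol, 52%. Within one point of the median of this step's class: there lie eight of ten or more of its steps, and so much a next step of the class has to allow for. With the geometries unchanged, a better level, ωB97M-V/def2-TZVP, gives this step a reaction energy of -38.3 kcal/mol. At ωB97M-V/def2-TZVP the median reaction energy for this step's class would be about -41 kcal/mol in place of -31.8 kcal/mol.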